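On seeing the two structures the forecaster thought that they looked alike. We write them up on the board: `CO[B:1](OC)[C@@H:5]1[CH:8]=[CH:9][C:7](C(F)(F)F)=[CH:2]1>>CO[B:1](OC)[C@H:8]1[CH:5]=[CH:2][C:7](C(F)(F)F)=[CH:9]1`. The ring in both structures has five carbons. On the left, B1 with its two methoxy groups is bonded to C5; on the right, it is bonded to C8. The trifluoromethyl group stays on C7 in both. C8-C9 and C7-C2 are drawn double on the left, and C5-C2 and C9-C7 are drawn double on the right. Reading across, the B1-C5 bond breaks and the new bond B1-C8 forms.

The forecaster reasoned that C5 and C8 were related by a mirror through C7, since each lay one carbon away from C7. The forecaster concluded that the two ends would be the same species up to the stereo descriptor. From this one would expect a transition state in the centre of the path, with B1 bridging C5 and C8 symmetrically. Both contacts should be equal by symmetry, stretched beyond a normal single bond and short of a broken one. For the barrier the forecaster pictured the empty p orbital of boron engaging the pi system of the diene during the loosening of the old bond. The height should then depend on how Lewis acidic the boron would be and how rich in electrons the ring would be. The forecaster reasoned that the two methoxy groups would blunt that acidity by donating into the empty orbital. The forecaster argued that the trifluoromethyl group would draw density out of the diene and make it a poorer partner. The forecaster concluded that both groups would push the barrier up.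

We leave that reasoning on the left of the board and open the calculation. The step drawn here, read from left to right, is a [1,5]-sigmatropic shift of a boryl group around a cyclopentadiene ring. The two sides of this step are mirror images of one molecule, which a drawing without stereo marks does not show: the step is degenerate. The path has a single stage. The saddle point carries a single imaginary frequency of 418i cm-1.

Let us take the two boron contacts one by one, beginning at the ends of the path. We start from B1-C5 measuring 1.61 Å at the reactant end of the path and B1-C8 measuring 1.61 Å at the product end of the path. Now the saddle point, with B1-C8 measuring 1.82 Å at the transition state: the forecast of 1.97 Å for B1-C8 was 0.15 Å too long, which counts as a hit. The other contact comes in with B1-C5 measuring 1.83 Å. The forecast of 1.97 Å for B1-C5 was 0.14 Å too long, which counts as a hit.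

We change rulers now and ask how far each bond has travelled. For this ruler, charges are IAO charges and bond orders are Wiberg bond orders in the IAO basis, at B3LYP-D3(BJ)/def2-SVP. Across the boron contacts we have a bond order of 0.48 for B1-C8 at the transition state and a bond order of 0.47 for B1-C5. B1-C8 has covered 52% of the way to its product bond order, and B1-C5 has covered 49% of the way to its product bond order. Over the pair, the two forming and breaking bonds have made 51% of their change in bond order on average. On where the saddle point stands along the path: the blind forecast that the transition state would be central holds: the transition state is central. The pair also shows a synchronicity of 0.96 at the transition state. Turning to the motion across the saddle, of the stretching of the two forming and breaking bonds in the imaginary mode, B1-C8 makes up 50%. Of the stretching of the two forming and breaking bonds in the imaginary mode, B1-C5 makes up 50%.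

The ring has its own bonds to look at. The two ring bonds drawn double on the right show a bond order of 1.33 for C5-C2 at the transition state and a bond order of 1.41 for C9-C7. The two drawn double on the left show a bond order of 1.32 for C8-C9 and a bond order of 1.41 for C7-C2. We also set the charges on the two ring carbons that exchange the boron beside their starting values. The calculation has -0.27 e on C5 at the reactant end of the path and -0.20 e on C5 at the transition state. For the partner carbon it has -0.14 e on C8 at the reactant end of the path and -0.20 e on C8 at the transition state.

Now we come to the energies, and for these the level is PBE0-D3(BJ)/def2-SVP//B3LYP-D3(BJ)/def2-SVP in the gas phase, the energies are given in electronic energy and a barrier is counted from the minimum at the reactant end of the path, unless something else is named. The energy balance of the step is a 0.0 kcal/mol reaction energy between the minima at the two ends of the path, in electronic energy at PBE0-D3(BJ)/def2-SVP//B3LYP-D3(BJ)/def2-SVP in the gas phase. Two continuum media are worth a glance. Going from the gas phase to the SMD (solvation model based on density) continuum model of acetonitrile at B3LYP-D3(BJ)/def2-SVP, in electronic energy, moves the barrier, counted from the reactant at its lowest located minimum, by 0.3 kcal/mol: the two values count as about the same. Going from the gas phase to the SMD (solvation model based on density) continuum model of toluene at B3LYP-D3(BJ)/def2-SVP, in electronic energy, moves the barrier, counted from the reactant at its lowest located minimum, by 0.1 kcal/mol: the two values count as about the same. What remains on the board is the height of the climb. One set of structures, the saddle point and the minima on both sides as optimised at B3LYP-D3(BJ)/def2-SVP, gives a barrier in electronic energy above the minimum at the reactant end of the path in the gas phase of 13.7 kcal/mol at B3LYP-D3(BJ)/def2-SVP, 12.6 kcal/mol at M06-2X/def2-TZVP, 13.2 kcal/mol at ωB97X-D/def2-SVP, 14.7 kcal/mol at ωB97X-D/def2-TZVP and 10.7 kcal/mol at PBE0-D3(BJ)/def2-SVP. The blind forecast of 26.0 kcal/mol for the barrier in electronic energy above the minimum at the reactant end of the path at PBE0-D3(BJ)/def2-SVP//B3LYP-D3(BJ)/def2-SVP in the gas phase was 15.3 kcal/mol too high.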